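In `[CH3:9][OH:7].CCOC(=O)C(C)(C)[CH:8]=[O:3]>>[CH2:9]=[O:7].CCOC(=O)C(C)(C)[CH2:8][OH:3]` the bonds to be made are H9-C8 and H7-O3, and the bonds to be broken are H9-C9 and O7-H7. As drawn, from left to right, this step is an uncatalysed transfer of two hydrogens from an alcohol to a carbonyl group.

Where do the two hydrogens start? They start on methanol, `[CH3:9][OH:7]`. Its carbon C9 carries three hydrogens, H9 among them, and is bonded to O7, which carries H7. C9 has no carbon neighbour. The two hydrogens that leave therefore stand on two atoms bonded to each other.

What receives them? The partner is `CCOC(=O)C(C)(C)[CH:8]=[O:3]`, a molecule with an aldehyde group at one end and an ethyl ester group at the other. C8 is the aldehyde carbon: it is doubly bonded to O3, carries one hydrogen, and is joined to a carbon with two methyl groups. That carbon has no hydrogen of its own, and its fourth bond goes to the carbonyl carbon of the ester group. A single carbon thus separates the two carbonyl groups. The ester group is drawn alike on both sides of the equation, and none of its atoms carries a label.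

What else does the equation hold? No ring stands in any of the four drawn molecules, no atom has a formal charge, and no third molecule takes part.

What is new in the products? One is formaldehyde, `[CH2:9]=[O:7]`: C9-O7 rises to a double bond, C9 bears two hydrogens and O7 bears none. The other is the primary alcohol `CCOC(=O)C(C)(C)[CH2:8][OH:3]`: C8-O3 drops to a single bond, C8 bears two hydrogens and O3 bears one.

On geometries from B3LYP-D3(BJ)/def2-SVP throughout: electronic energies in the gas phase, with barriers from the separated molecules. The barrier of this step: 24.4 kcal/mol at B3LYP/def2-SVP; 19.6 kcal/mol at B3LYP-D3(BJ)/def2-SVP; the move, -4.8 kcal/mol. The 92 steps of its class computed alike show -5.1 kcal/mol in the median for that change, eight of ten between -6.5 kcal/mol and -4.1 kcal/mol: this step lies inside that span. The barrier at B3LYP/def2-SVP with the class's median added came within 1.4 kcal/mol of the barrier at B3LYP-D3(BJ)/def2-SVP in eight of ten or more of these steps: allow for as much on a next step of the class. For this step the sum is 19.3 kcal/mol and the barrier at B3LYP-D3(BJ)/def2-SVP 19.6 kcal/mol: 0.3 kcal/mol apart, within the allowance; without the median added the miss is 4.8 kcal/mol; this step is itself among the 92 steps counted. This step's barrier is better taken from ωB97M-V/def2-TZVP, which on the same geometries gives 28.3 kcal/mol.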